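In the reaction `CO[C:4]1=[CH:1][C:6](=O)[C@H:2]1CC#N>>CO/[C:4]([CH:1]=[C:6]=O)=[CH:2]\CC#N`, a methoxy group sits on C4, a cyanomethyl group and one hydrogen sit on C2, one hydrogen sits on C1, and a carbonyl oxygen sits on C6. The step drawn here, read from left to right, is an electrocyclic ring opening of a cyclobutenone to a vinylketene. The reactant is a four-membered carbocycle whose ring runs through C4, C1, C6 and C2. Its carbon-carbon double bond lies between C4 and C1, and its ketone carbon C6 has C1 and C2 as ring neighbours. C2 is the stereocentre of the reactant as drawn. The product is an open chain with no ring. C6-C2 breaks, which opens the four-membered ring. No pair of atoms that is unbonded in the reactant is joined in the product: the new double bonds lie between atoms that are already neighbours. C1-C6 rises to a double bond, and C1, C6 and the oxygen make up the ketene unit of the product. C1-C4 drops to a single bond. C4-C2 rises to a double bond, and C2 is no longer a stereocentre. As drawn, the methoxy and cyanomethyl groups stand cis across this new double bond. All energies are electronic energies in the gas phase; one set of geometries, optimised at B3LYP-D3(BJ)/def2-SVP, serves both levels; each reaction energy is taken between the reactant and the product, each at its lowest located minimum. This step's reaction energy is 4.6 kcal/mol at M06-2X/def2-TZVP and 7.0 kcal/mol at ωB97M-V/def2-TZVP; the shift is +2.4 kcal/mol. Over 919 counted steps of this class, the median shift is +2.5 kcal/mol, with eight of ten between +2.0 kcal/mol and +3.1 kcal/mol; this step, one of those counted, lies inside that span. For a further step in this class, add 2.5 kcal/mol to its reaction energy at M06-2X/def2-TZVP to estimate the one at ωB97M-V/def2-TZVP, give or take 0.6 kcal/mol, as far as that span reaches from the median; what the margin covers is the shift's spread among the counted steps, not the error of either level. Applied to this step, the rule turns 4.6 kcal/mol into 7.1 kcal/mol (plus 2.5 kcal/mol); at ωB97M-V/def2-TZVP the calculation gives 7.0 kcal/mol, 0.1 kcal/mol away, inside the margin.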